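Bonds to track in `N#Cc1cccc(C[CH2:6][C:2](=O)[CH:8]=[N+:4]=[N-:7])c1>>N#Cc1cccc(C[CH2:6][CH:8]=[C:2]=O)c1.[N:4]#[N:7]`: C6-C8, C6-C2 and C8-N4.

As drawn, from left to right, this step is a Wolff rearrangement.

Notes for later. The left side is one molecule, an alpha-diazo ketone, `N#Cc1cccc(C[CH2:6][C:2](=O)[CH:8]=[N+:4]=[N-:7])c1`. A benzene ring bears a cyano group and, meta to it, a chain of two methylene carbons; C6 is the second of them counted from the ring. C6 is bonded to the ketone carbon C2, and C2 is bonded to C8, the diazo carbon, which carries one hydrogen. The diazo unit runs C8, N4, N7, with a formal positive charge on N4 and a formal negative charge on N7. The right side holds two molecules. One is a ketene, `N#Cc1cccc(CCC=C=O)c1`; the other is dinitrogen, `[N:4]#[N:7]`, made of N4 and N7 alone.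

Now the bonds one at a time. C6-C8 forms, a new bond between the methylene carbon and the diazo carbon. C6-C2 breaks, which takes the chain off the ketone carbon. C8-N4 breaks, and the two nitrogens leave as a molecule of their own. C2-C8 rises to a double bond, and C2 goes from a ketone carbon to the central carbon of the ketene. N4-N7 is drawn double on the left and triple on the right. Neither formal charge remains on the right side.

Both reaction energies are differences between the separate, relaxed molecules of the two sides, product side less reactant side; energies, geometries and harmonic frequencies alike come from B3LYP-D3(BJ)/def2-SVP, gas phase; in this class one molecule becomes two; 298.15 K, every species an ideal gas at 1 atm. This step's reaction energy is -20.5 kcal/mol in electronic energy and -33.3 kcal/mol in free energy: a correction of -12.8 kcal/mol. One molecule ends as two, so vibration has turned into free motion: the entropy term alone comes to -11.0 kcal/mol; beside the entropy term stands -1.8 kcal/mol of zero-point energy and thermal enthalpy. Across all classes, over 8,144 computed steps in which one molecule becomes two (none larger than 24 non-hydrogen atoms), the corrections have their median at -15.1 kcal/mol; -17.1 kcal/mol to -13.3 kcal/mol holds four in five; for a step whose class is not counted, that gives: electronic reaction energy less 15.1 kcal/mol, margin 2.0 kcal/mol. That margin comes from the steps counted, most of which lose a small molecule, and does not hold for every class: many steps that split a molecule take off about 18 kcal/mol. Within the class, over 110 counted steps, the correction has its median at -12.7 kcal/mol; -13.3 kcal/mol to -12.1 kcal/mol holds four of five; the step told here stands inside that range. On a further step of the class the estimate of the reaction energy in free energy is its electronic reaction energy less 12.7 kcal/mol, give or take 0.6 kcal/mol (how far that range reaches from its median); what the margin covers is the correction's spread, not the error of a reaction energy. For this step the coarser estimate is -35.6 kcal/mol, the computed value -33.3 kcal/mol: 2.3 kcal/mol away, outside the coarser rule's margin of 2.0 kcal/mol. The class's rule, worked likewise: -20.5 kcal/mol less 12.7 kcal/mol gives -33.2 kcal/mol, 0.1 kcal/mol from the computed -33.3 kcal/mol, inside the class's margin of 0.6 kcal/mol; of the two the class's rule lands nearer. With the geometries unchanged, a better level, ωB97M-V/def2-TZVP, gives this step an electronic reaction energy of -31.6 kcal/mol.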